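In `N#C/[CH:5]=[CH:2]\[CH2:8][N:1]=[N+:7]=[N-:9]>>N#C[C@H:5]([CH:2]=[CH2:8])[N:9]=[N+:7]=[N-:1]`, the bond to make is N9-C5 and the bond to break is N1-C8.

The step drawn here, read from left to right, is a [3,3]-sigmatropic shift of an allylic azide (Winstein rearrangement).

What is the molecule on the left? It is an open chain. C5 carries the cyano group and one hydrogen and is double-bonded to C2. C2 is joined to the methylene carbon C8, and C8 holds the azide through N1. The azide runs N1, N7, N9, with N9 as its free end. The drawing sets the cyano group and C8 cis across C2-C5.

What is the molecule on the right? It is an open chain as well. C5 carries four different groups: hydrogen, the cyano group, the azide through N9, and C2. It is a stereocentre, drawn as one configuration. N1 is now the free end of the azide, and C8 is a terminal methylene.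

Which carbon-carbon bonds change? C2-C5 drops to a single bond, and C8-C2 rises to a double bond.

The geometries come from B3LYP-D3(BJ)/def2-SVP and stay the same at both levels; all energies are electronic energies in the gas phase; a reaction energy is the difference between the reactant and the product, each at its lowest located minimum.

From M06-2X/def2-TZVP to ωB97M-V/def2-TZVP this step's reaction energy goes from 5.4 kcal/mol to 4.8 kcal/mol; the shift is -0.6 kcal/mol.

Among the 108 steps counted for this class, the shift has a median of -0.7 kcal/mol, eight of ten from -1.0 kcal/mol to -0.1 kcal/mol; this step, one of those counted, lies inside that span.

On a further step of the class, the class's rule gives its reaction energy at ωB97M-V/def2-TZVP as the one at M06-2X/def2-TZVP less 0.7 kcal/mol, give or take 0.6 kcal/mol, as far as that span reaches from the median; the margin tells how well the one level can stand in for the other in this class, not how accurate either is.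

Worked on this step, 5.4 kcal/mol less 0.7 kcal/mol makes 4.7 kcal/mol, where ωB97M-V/def2-TZVP gives 4.8 kcal/mol, 0.1 kcal/mol away, inside the margin.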